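The nitrone `CC[N+:6](=[CH2:5])[O-:9]` carries an ethyl group on N6, two hydrogens on its carbon end C5, and a formal negative charge on its oxygen end O9, with the formal positive charge on N6. The alkene `N#C[C:3](C#N)=[CH2:2]` has two cyano groups on C3 and two hydrogens on C2. Each end of the nitrone can bond to either end of the alkene, and this gives a fork with two orientations. Either way two bonds form, one at C5 and one at O9, and the product is a five-membered ring in which N6 and O9 stay bonded. The ethyl group stays on N6 and both cyano groups stay on C3. On the path named substituted carbon at carbon, `CC[N+:6](=[CH2:5])[O-:9].N#C[C:3](C#N)=[CH2:2]>>CC[N:6]1[CH2:5][C:3](C#N)(C#N)[CH2:2][O:9]1`, C5-C3 forms and O9-C2 forms, giving `CC[N:6]1[CH2:5][C:3](C#N)(C#N)[CH2:2][O:9]1`, where C3 is bonded to C5. On the path named substituted carbon at oxygen, `CC[N+:6](=[CH2:5])[O-:9].N#C[C:3](C#N)=[CH2:2]>>CC[N:6]1[CH2:5][CH2:2][C:3](C#N)(C#N)[O:9]1`, the pairing is crossed: C5-C2 forms and O9-C3 forms, giving `CC[N:6]1[CH2:5][CH2:2][C:3](C#N)(C#N)[O:9]1`, where C3 is bonded to O9. On both paths C5-N6 drops to a single bond and C3-C2 drops to a single bond.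

The forecaster reasoned that the two cyano groups would make the alkene extremely electron-poor and strongly polarized. It reasoned that the nitrone would act as the electron-rich partner with O9 as its nucleophilic end. C2 was expected to be the exposed and electron-deficient terminus, and C3 should carry negative charge held by both cyano groups. The forecaster pictured O9 bonding to C2 at the start and C3 closing onto C5 only afterwards. On the rival path the oxygen would have to bond to a carbon that the forecaster judged the wrong end for a nucleophilic oxygen. The forecaster expected that the substituted carbon at carbon path would have the lower barrier and that the gap would be clear.

The level is ωB97M-V/def2-TZVP//B3LYP-D3(BJ)/def2-SVP in the gas phase and the energies are given in electronic energy, unless something else is named; a barrier is counted from the separated molecules. On the order of the two barriers, the blind forecast that the substituted carbon at carbon path would have the lower barrier holds: the barrier in electronic energy above the separated molecules at ωB97M-V/def2-TZVP//B3LYP-D3(BJ)/def2-SVP in the gas phase on the substituted carbon at oxygen path, 4.2 kcal/mol, is higher than that on the substituted carbon at carbon path, -1.8 kcal/mol. The blind forecast of 5.0 kcal/mol for the gap by which the substituted carbon at carbon path would lie below the other, both barriers taken in electronic energy above the separated molecules at ωB97M-V/def2-TZVP//B3LYP-D3(BJ)/def2-SVP in the gas phase, came out 1.0 kcal/mol too small, which counts as a hit.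

What do the two saddle points look like? At each of them the reacting atoms form a ring of five atoms. Bond orders are Wiberg bond orders in the IAO basis, at B3LYP-D3(BJ)/def2-SVP. On the substituted carbon at carbon path C5 meets C3 and O9 meets C2. The optimised structure has lengths of 2.45 Å for C5-C3 and 1.70 Å for O9-C2 at the transition state of the substituted carbon at carbon path. On average the two forming bonds stand at 41% of their change in bond order. On the substituted carbon at oxygen path C5 meets C2 and O9 meets C3. Here the optimised structure has lengths of 2.04 Å for C5-C2 and 2.42 Å for O9-C3 at the transition state of the substituted carbon at oxygen path. On average the two forming bonds stand at 32% of their change in bond order.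

With both structures in view, the two paths can be set side by side. The substituted carbon at carbon path is favoured over the substituted carbon at oxygen path, of the paths computed. In numbers, the barrier in electronic energy above the separated molecules at ωB97M-V/def2-TZVP//B3LYP-D3(BJ)/def2-SVP in the gas phase of the substituted carbon at oxygen path lies 6.0 kcal/mol above that of the substituted carbon at carbon path.

What sets the two transition states apart? One question is how far the forming bonds have come: the mean share of their change in bond order that the two forming bonds have made at the transition state of the substituted carbon at carbon path, 41%, is larger than that at the transition state of the substituted carbon at oxygen path, 32%. The place of each saddle point along its path comes next: the transition state of the substituted carbon at carbon path is central, and the transition state of the substituted carbon at oxygen path is early. Within each saddle point the two forming bonds can be compared with one another: at the transition state of the substituted carbon at carbon path, C5-C3 is less advanced than O9-C2, while C5-C2 is further along than O9-C3 at the transition state of the substituted carbon at oxygen path. Expressed as a single number for each structure, the synchronicity at the transition state of the substituted carbon at carbon path, 0.55, and that at the transition state of the substituted carbon at oxygen path, 0.55, are about the same. The two ring products can be compared as well: the reaction energy in electronic energy between the separate, relaxed molecules of the two sides at ωB97M-V/def2-TZVP//B3LYP-D3(BJ)/def2-SVP in the gas phase on the substituted carbon at oxygen path, -29.4 kcal/mol, is higher than that on the substituted carbon at carbon path, -31.8 kcal/mol. Last comes the level used for the geometries: the barrier in electronic energy above the separated molecules at B3LYP-D3(BJ)/def2-SVP in the gas phase on the substituted carbon at carbon path, -4.3 kcal/mol, is lower than that on the substituted carbon at oxygen path, -3.0 kcal/mol.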